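Look at the drawing with me, and start with what sits on the reacting atoms: `FC(F)(F)[C:1]#[N+:8][S-:2].C[C:5](c1ncco1)=[O:7]>>C[C@:5]1(c2ncco2)[S:2][N:8]=[C:1](C(F)(F)F)[O:7]1`. On the ketone `C[C:5](=[O:7])c1ncco1`, C5 is the carbonyl carbon and O7 is its oxygen. C5 carries a methyl group and an oxazole ring, attached through the ring carbon that lies between the ring oxygen and the ring nitrogen. That ketone is the same in all four members. Its partner, here `FC(F)(F)[C:1]#[N+:8][S-:2]`, is a chain of three atoms: C1 is triple-bonded to N8, and N8 is bonded to S2. N8 bears a formal positive charge and S2 a formal negative one. C1 is where the trifluoromethyl group sits.

What must change? Two bonds form, C1-O7 and S2-C5. O7-C5 drops to a single bond, and C1-N8 drops to a double bond. You end up with `C[C@@]1(c2ncco2)OC(C(F)(F)F)=NS1`, which holds a new five-membered ring next to the oxazole.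

What differs from member to member? Only the group on C1, with N8 between that atom and S2. Compare `C[C:1]#[N+:8][S-:2]`, `[CH:1]#[N+:8][S-:2]` and `FC(F)[C:1]#[N+:8][S-:2]`: the methyl member, the hydrogen member and the difluoromethyl member. You can sort the four by what is drawn. Three members have a carbon group on C1, and the hydrogen member has a hydrogen there. Among those three, the trifluoromethyl and difluoromethyl members carry fluorine on that carbon, and the methyl member carries none.

Two questions, then. How high is the barrier in each member, and which other quantity changes from member to member along with it? Energies need a convention before anything else: barriers are counted from the separated molecules; unless something else is named they are given in electronic energy, in the gas phase, at ωB97M-V/def2-TZVP//B3LYP-D3(BJ)/def2-SVP. The calculation ranks the four saddle points in rising order of the barrier in electronic energy above the separated molecules at ωB97M-V/def2-TZVP//B3LYP-D3(BJ)/def2-SVP in the gas phase: the methyl member, 4.2 kcal/mol, and the difluoromethyl member, 4.4 kcal/mol, and the trifluoromethyl member, 4.7 kcal/mol, about the same; the hydrogen member, 7.1 kcal/mol. What spread is that? You are looking at a range of 2.9 kcal/mol between the lowest and the highest value of the barrier in electronic energy above the separated molecules at ωB97M-V/def2-TZVP//B3LYP-D3(BJ)/def2-SVP in the gas phase in the series. Beside it stands a range of 2.5 kcal/mol between the lowest and the highest value of the barrier in electronic energy above the separated molecules at B3LYP-D3(BJ)/def2-SVP in the gas phase in the series.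

Now one quantity at a time. What about the reaction energy? In rising order of the reaction energy in electronic energy between the separate, relaxed molecules of the two sides at ωB97M-V/def2-TZVP//B3LYP-D3(BJ)/def2-SVP in the gas phase: the trifluoromethyl member, -44.4 kcal/mol; the difluoromethyl member, -43.3 kcal/mol; the hydrogen member, -38.7 kcal/mol; the methyl member, -37.5 kcal/mol.

Next, a length. How far apart are S2 and C5 at the saddle point? In rising order of the length of S2-C5 at the transition state: the methyl member, 2.62 Å; the difluoromethyl member, 2.76 Å, and the hydrogen member, 2.76 Å, about the same; the trifluoromethyl member, 2.87 Å. And the other new bond? The optimised structures have C1-O7 measuring 1.91 Å at the transition state of the methyl member and C1-O7 measuring 1.89 Å at the transition state of the hydrogen member. Beside those stand C1-O7 measuring 1.87 Å at the transition state of the difluoromethyl member and C1-O7 measuring 1.87 Å at the transition state of the trifluoromethyl member.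

A length is one view of a bond, and its order is another. For what comes now, bond orders are Wiberg bond orders in the IAO basis, at B3LYP-D3(BJ)/def2-SVP. How far has each new bond come at the saddle point? Take the four in turn. C1-O7 has covered 33% of the way to its product bond order at the transition state of the trifluoromethyl member, and S2-C5 has covered 24% of the way to its product bond order. Next, C1-O7 has covered 33% of the way to its product bond order at the transition state of the methyl member, and S2-C5 has covered 35% of the way to its product bond order. Then you have C1-O7 has covered 34% of the way to its product bond order at the transition state of the difluoromethyl member, and S2-C5 has covered 29% of the way to its product bond order. For the remaining member, C1-O7 has covered 33% of the way to its product bond order at the transition state of the hydrogen member, and S2-C5 has covered 29% of the way to its product bond order. C1-O7 and S2-C5 are about equally far along at the transition state of the hydrogen member.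

And where on the path do these saddle points stand? The transition state is early in all four members.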